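`[CH2:6]=[O+:9][O-:7].CC[C:3](C=O)=[CH2:2]`

Student: How high is the barrier when these two molecules close to a five-membered ring, and what does the transition state look like?

Let us start where a forecaster started who saw only the drawn structures and had no number at hand. The forecaster pictured the step as a cycloaddition in which a three-atom unit adds across the carbon-carbon double bond of the other molecule. It reasoned that the terminal oxygen O7 should be the nucleophilic end of that unit and that the carbon C6 should be its electrophilic end. The forecaster argued that the aldehyde group on C3 should make C2 the end of the double bond that takes up the oxygen. It reasoned further that C3 carries the ethyl group as well and would become quaternary, so the carbon-carbon contact was expected to stay long while the oxygen-carbon contact was expected to be the shorter of the two. On the energy, the forecaster thought that such a reactive three-atom unit would face only a small positive barrier. The forecaster concluded that a low barrier and a strongly energy-releasing ring closure should go with a reactant-like saddle point.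

Now the structures themselves, so that the names are clear: partner A is `[CH2:6]=[O+:9][O-:7]`, which bears C6, O7 and O9, and partner B is `[CH2:2]=[C:3](C=O)CC`, which bears C2 and C3. The whole step reads `[CH2:6]=[O+:9][O-:7].CC[C:3](C=O)=[CH2:2]>>CC[C@@:3]1(C=O)[CH2:6][O:9][O:7][CH2:2]1`. As drawn, C6-C3 forms and O7-C2 forms, and with these two new bonds the ring of `CC[C:3]1(C=O)[CH2:6][O:9][O:7][CH2:2]1` closes. C3 in the product holds the ethyl group, the aldehyde group and two ring carbons. The transition state located for this step has the endo shape, with the enal in its s-trans arrangement.

You asked what the transition state looks like, and the natural place to begin is the geometry of the two contacts. The optimised saddle point has C6-C3 at 2.58 Å at the transition state. Concerning this carbon-carbon distance, the forecast of 2.55 Å for C6-C3 was 0.03 Å too short, which counts as a hit. The other contact is found as O7-C2 at 2.30 Å. The forecast of 2.05 Å for O7-C2 was 0.25 Å too short. For scale, the path ends with C6-C3 at 1.56 Å at the product end of the path and O7-C2 at 1.42 Å.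

Distances alone do not tell how much bonding is there, and for that we turn to bond orders. A word on terms: by bond order is meant the Wiberg bond order in the IAO basis, by charge the IAO charge, at B3LYP-D3(BJ)/def2-SVP. In the calculation, the bond order of C6-C3 at the transition state, 0.14, is smaller than that of O7-C2, 0.21. Set against what each bond becomes in the product, C6-C3 has covered 10% of the way to its product bond order at the transition state, and O7-C2 has covered 14% of the way to its product bond order. The double bond of partner B retains a C3-C2 bond order of 1.63, and partner A keeps a C6-O9 bond order of 1.47. Over both new bonds, the two forming bonds have made 12% of their change in bond order on average. On where the saddle point lies along the path, the blind forecast that the transition state would be early holds: the saddle point is early.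

That leaves your question about the height. A convention comes before any energy: energies are given in electronic energy with zero-point energy at ωB97M-V/def2-TZVP//B3LYP-D3(BJ)/def2-SVP in the gas phase, unless something else is named, and a barrier is counted from the separated molecules. The ring closure as a whole shows a reaction energy in electronic energy with zero-point energy between the separate, relaxed molecules of the two sides at ωB97M-V/def2-TZVP//B3LYP-D3(BJ)/def2-SVP in the gas phase that comes to -60.0 kcal/mol. To see what the barrier is made of, one can split it into the cost of bending each partner into its saddle-point shape and what the two bent partners get from each other. In that split, the 2.3 kcal/mol of electronic energy to distort partner A, the 1.7 kcal/mol of electronic energy to distort partner B and the electronic interaction energy of -11.7 kcal/mol between them add up to the barrier of -7.7 kcal/mol in electronic energy above the separated molecules at B3LYP-D3(BJ)/def2-SVP in the gas phase. With the single-point energy and the zero-point correction, the computed result is a barrier in electronic energy with zero-point energy above the separated molecules at ωB97M-V/def2-TZVP//B3LYP-D3(BJ)/def2-SVP in the gas phase that comes to -2.7 kcal/mol. As to the height, the blind forecast of 4.0 kcal/mol for the barrier in electronic energy with zero-point energy above the separated molecules at ωB97M-V/def2-TZVP//B3LYP-D3(BJ)/def2-SVP in the gas phase was 6.7 kcal/mol too high.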